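At the reactant end of the path, before any bond has started to change, there is one molecule, and the reaction as drawn is `C[C@@H:4](c1ncco1)[C:8](=O)[CH:5]=[N+:2]=[N-:6]>>C[C@@H:4](c1ncco1)[CH:5]=[C:8]=O.[N:2]#[N:6]`. The step drawn here, read from left to right, is a Wolff rearrangement.

I read the left side the way I read any starting material on a page, atom by atom. A methyl group sits on C4. C4 also bears one hydrogen and an oxazole ring, a ring of five atoms with one nitrogen and one oxygen, joined to C4 through the ring carbon that stands between those two heteroatoms. The fourth bond at C4 goes to C8, the carbonyl carbon, so C4 is a stereocentre. C8 carries the carbonyl oxygen and is bonded on its other side to C5. C5 bears one hydrogen and the diazo group. In that group N2 is the inner nitrogen, with the formal positive charge, and N6 is the outer one, with the formal negative charge.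

The right side has two molecules. One is dinitrogen, made of N2 and N6. The other is a ketene: C5 is doubly bonded to C8, and C8 is doubly bonded to its oxygen. C5 keeps its hydrogen and now carries C4, and C4 still bears its methyl group, its hydrogen and its oxazole ring.

Going through the two sides bond by bond, one bond forms and two break. C4-C5 forms. C4-C8 breaks, so the carbon bearing the methyl group and the oxazole ring changes its partner from C8 to C5. C5-N2 breaks, and N2 and N6 leave as dinitrogen. C8-C5 rises to a double bond. N2-N6 goes from the double bond drawn in the diazo group to the triple bond of dinitrogen. The carbon-oxygen bond at C8 is drawn double on both sides, and the oxazole ring is drawn the same on both sides. The same stereo mark stands at C4 on both sides of the arrow, with C5 standing where C8 stood.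

Counted from the minimum at the reactant end of the path, the energies are electronic, at B3LYP-D3(BJ)/def2-SVP in the gas phase; how far a bond has come is measured by the share made of its change in Wiberg bond order from end to end of the path. 44.5 kcal/mol is the barrier, -21.5 kcal/mol the reaction energy. The saddle point has C4-C5 at 2.24 Å (bond order 0.17), C4-C8 at 1.65 Å (bond order 0.72) and C5-N2 at 2.10 Å (bond order 0.27). The 90 steps of its class, computed alike, have a median of 40% for how far the three forming and breaking bonds have come at the saddle point, and eight of ten lie between 39% and 41%; here it is 40% on the mean: this step lies at that median. Up to a reaction energy of -23.2 kcal/mol, their median, these steps make up the more downhill half, with saddle points at a median of 40%; the other half at 40%: within a point of each other: in this class the two halves do not part; this step is of the less downhill half. Three classes, computed alike and ordered by their median reaction energies, each with that median and, behind it, the median of how far the bonds have come at its saddle points: a 1,3-dipolar cycloaddition of an azomethine ylide to an alkene, 258 steps: -43.0 kcal/mol, 27%; this step's class, 90 steps: -23.2 kcal/mol, 40%; a [2+2] cycloreversion of a cyclobutanone to a ketene and an alkene, 32 steps: +22.7 kcal/mol, 52%. In this step's class the bonds have come within one point of the class's median in eight of ten or more of the steps: so much to allow for on a next step of the class. On the same geometries the more reliable ωB97M-V/def2-TZVP gives this step a barrier of 35.3 kcal/mol. For steps of this kind ωB97M-V/def2-TZVP puts the reaction energy about 10 kcal/mol lower than B3LYP-D3(BJ)/def2-SVP does, which would make it about -32 kcal/mol for this step. At ωB97M-V/def2-TZVP the median reaction energy for this step's class would be about -33 kcal/mol in place of -23.2 kcal/mol. At ωB97M-V/def2-TZVP the median reaction energy for the 1,3-dipolar cycloaddition of an azomethine ylide to an alkene would be about -52 kcal/mol in place of -43.0 kcal/mol.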